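`F[C@@H:6]1[CH:8]=[CH:9][O:2]1`

A: Fluorine and one hydrogen sit on C6, and C6 is the one ring carbon with four single bonds.

B: And next to it?

A: On one side stands O2, the ring oxygen; on the other stands C8, which carries one hydrogen and is double-bonded to C9. C9 carries one hydrogen as well and is bonded to O2, which completes the ring.

B: How many atoms are in that ring?

A: Four: C6, C8, C9 and O2. The fluorine stands outside it, on the carbon bonded to the oxygen.

B: Write the step out.

A: As drawn, the step is `F[C@@H:6]1[CH:8]=[CH:9][O:2]1>>F/[CH:6]=[CH:8]/[CH:9]=[O:2]`.

B: On the right the ring is gone. Which bond opens it?

A: O2-C6 breaks.

B: And the double bonds?

A: C8-C6 rises to a double bond, O2-C9 rises to a double bond, and C9-C8 drops to a single bond.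

B: Does any new bond form?

A: None does between atoms that were apart on the left. The left side has one double bond and the right side has two.

B: What stands at the two ends of the chain on the right?

A: At one end is C9 with its hydrogen and O2, an aldehyde group. At the other end is C6, still bearing fluorine and hydrogen, now a carbon of a double bond. As drawn, the fluorine and the aldehyde group stand on opposite sides of the C8-C6 double bond.

B: And the stereocentre at C6?

A: It is drawn with a defined configuration on the left and is gone on the right, where C6 has three neighbours.

B: How high is the saddle point between these two structures?

A: Each number in a solvent rests on single points at the gas-phase geometries, in electronic energy at B3LYP-D3(BJ)/def2-SVP, and is set against the gas phase; the barrier is counted from the minimum at the reactant end of the path; up to 0.5 kcal/mol counts as about the same. The ring opening has a barrier of 18.5 kcal/mol in the gas phase in the calculation.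

B: The conductor-like model lowers the barrier by 0.2 kcal/mol in acetonitrile and lowers it by 0.1 kcal/mol in toluene: both count as about the same as in the gas phase.

A: SMD raises the barrier by 0.5 kcal/mol in acetonitrile and raises it by 0.4 kcal/mol in toluene: both count as about the same as in the gas phase.

B: For acetonitrile SMD leaves the barrier 0.7 kcal/mol above the conductor-like model's, the larger of the two gaps between the models.

A: Charges are IAO charges.

B: The labelled atoms are the ring atoms as drawn, C6, C8, C9 and O2, where O2-C6 breaks and the bonds O2-C9, C8-C6 and C9-C8 change their bond order.

A: Signs aside, the labelled atoms bear 0.14 e more charge at the transition state than at the reactant end of the path. Take 100 steps computed alike whose labelled atoms bear over 0.10 e more charge, signs aside, at the transition state: acetonitrile in the conductor-like model lowers the barrier in 71 of them, leaves it about the same in 20 and raises it in 9; this step is among the 20 with about the same barrier; in SMD acetonitrile leaves this step's barrier about the same.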